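Student: In `[H]/[N:5]=[C:3](/[C:1](O)=[CH:6]\C)[NH2:4]>>C[CH:6]([C:1](O)=[C:3]=[NH:5])[NH2:4]`, how does the amino group get from C3 to C6, and how high is the hill it has to cross?

Tutor: Start with what is drawn. In the reactant `[H]/[N:5]=[C:3]([NH2:4])/[C:1](O)=[CH:6]\C` the carbon C3 carries two nitrogens: the imine nitrogen N5, drawn with a double bond, and the amino nitrogen N4. C3 is joined to C1, which bears a hydroxy group, and C1 is drawn with a double bond to C6, which carries a methyl group and one hydrogen. In the product `C[CH:6]([NH2:4])[C:1](O)=[C:3]=[NH:5]` the amino group sits on C6. The new bond is N4-C6, which forms. The old bond is C3-N4, which breaks. C1-C6 drops to a single bond, and C1-C3 rises to a double bond. The reacting atoms N4, C3, C1 and C6 make a ring of four atoms at the transition state.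

What would one expect with only these drawings in hand? A forecaster who saw no numbers reasoned that this is a shift of a saturated nitrogen across a three-carbon backbone with no good orbital pathway. It reasoned that the nitrogen would have to let go of C3 to a great extent before it could bind to C6. The forecaster thought the nitrogen lone pair and the hydroxy group on C1 would ease the passage somewhat, and its estimate of the barrier should be understood as that of a forbidden-type shift partly relieved. The forecaster judged the product to be the less stable side, so it expected a late transition state. It also expected one continuous passage, with no second phase.

Now walk the path. Two conventions come in here: what follows is electronic energy at B3LYP-D3(BJ)/def2-SVP in the gas phase wherever nothing else is named, with each barrier counted from the minimum at the reactant end of the path, and by bond order is meant the Wiberg bond order in the IAO basis, by charge the IAO charge.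

Look at the amino nitrogen near the start of the stretch, and at its distance to each of the two carbons: at 1% of the stretch of the path in which the bonds change the electronic energy at B3LYP-D3(BJ)/def2-SVP in the gas phase is 28.7 kcal/mol above the minimum at the reactant end of the path, with N4-C6 at 2.51 Å (bond order 0.03), C3-N4 at 1.41 Å (1.09).

The top of the hill is the next thing to ask about. For the climb the calculation finds a 78.6 kcal/mol barrier in electronic energy above the minimum at the reactant end of the path at B3LYP-D3(BJ)/def2-SVP in the gas phase. A single-point check on the same geometry yields a 77.3 kcal/mol barrier in electronic energy above the minimum at the reactant end of the path at ωB97M-V/def2-TZVP//B3LYP-D3(BJ)/def2-SVP in the gas phase. As to the height, the blind forecast of 52.0 kcal/mol for the barrier in electronic energy above the minimum at the reactant end of the path at B3LYP-D3(BJ)/def2-SVP in the gas phase was 26.6 kcal/mol too low.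

Where on the path does that summit stand? The blind forecast that the transition state would be late does not hold: judged by how far the bond changes have come, the transition state is central.

Which of the two nitrogen-carbon bonds is further on there? N4-C6 is further along than C3-N4 at the transition state. Regarding the sequence over the whole path: the blind forecast that C3-N4 would change before N4-C6 along the path does not hold: along the path N4-C6 changes before C3-N4.

Then go past the summit and look again at the same two distances from N4, now on the product side: at 75% of the stretch of the path in which the bonds change the electronic energy at B3LYP-D3(BJ)/def2-SVP in the gas phase is 60.1 kcal/mol above the minimum at the reactant end of the path, with N4-C6 at 1.50 Å (bond order 0.95), C3-N4 at 1.86 Å (0.38).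

What remains is the shape of the passage as a whole, and here the blind forecast that the path would run in one stage does not hold: the path runs in two stages through a single transition state, with no minimum between them.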